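`N#Cc1ccc([S@:4](=O)[O:6][CH2:3][C:9](Cl)=[CH2:8])cc1`

Start with the drawing, atom by atom. S4 carries one oxo oxygen, a benzene ring with a cyano group para to the sulfur, and O6. O6 links on to the methylene carbon C3, C3 is joined to C9, C9 bears the chlorine, and C9 is double-bonded to the terminal methylene C8.

The step as drawn: `N#Cc1ccc([S@:4](=O)[O:6][CH2:3][C:9](Cl)=[CH2:8])cc1>>N#Cc1ccc([S:4](=O)([CH2:8][C:9](Cl)=[CH2:3])=[O:6])cc1`.

The step drawn here, read from left to right, is a [2,3] rearrangement of an allyl sulfinate to an allyl sulfone.

Reading the two sides against each other, the new bond C8-S4 forms and C3-O6 breaks. C9-C3 rises to a double bond, C8-C9 drops to a single bond, and O6-S4 rises to a double bond. So S4 ends up with two oxo oxygens and the carbon C8 as its new neighbour, C3 is now the terminal methylene, and the chlorine stays on C9. In the calculation, the reacting atoms at the saddle point form a ring of five atoms: S4, O6, C3, C9 and C8.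

Note for later on where the structures come from: the saddle point and the minima on both sides were optimised at B3LYP-D3(BJ)/def2-SVP. The other two levels below are single points on those structures.

Open questions, then. How high is the barrier at the geometry's own level? What barrier and what reaction energy does each single point give? And how far does each barrier sit from the one at the geometry's own level?

What follows is electronic energy at B3LYP-D3(BJ)/def2-SVP in the gas phase, with each barrier counted from the reactant at its lowest located minimum, wherever nothing else is named.

For the step as drawn, the calculation gives a barrier that comes to 36.4 kcal/mol in electronic energy above the reactant at its lowest located minimum at B3LYP-D3(BJ)/def2-SVP in the gas phase. For the two ends of the step, the computed result is a reaction energy of 4.4 kcal/mol in electronic energy between the reactant and the product, each at its lowest located minimum at B3LYP-D3(BJ)/def2-SVP in the gas phase.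

Now the first single point, M06-2X/6-311+G(d,p). On the saddle point it yields a barrier that comes to 43.0 kcal/mol in electronic energy above the reactant at its lowest located minimum at M06-2X/6-311+G(d,p)//B3LYP-D3(BJ)/def2-SVP in the gas phase. The two ends of the step come out with a reaction energy of 2.7 kcal/mol in electronic energy between the reactant and the product, each at its lowest located minimum at M06-2X/6-311+G(d,p)//B3LYP-D3(BJ)/def2-SVP in the gas phase. From B3LYP-D3(BJ)/def2-SVP to M06-2X/6-311+G(d,p)//B3LYP-D3(BJ)/def2-SVP the barrier, counted from the reactant at its lowest located minimum, rises by 6.6 kcal/mol; both barriers are in electronic energy in the gas phase.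

Next the second single point, ωB97X-D/def2-SVP. Here the saddle point comes out with a barrier that comes to 42.9 kcal/mol in electronic energy above the reactant at its lowest located minimum at ωB97X-D/def2-SVP//B3LYP-D3(BJ)/def2-SVP in the gas phase. For the two ends, the calculation has a reaction energy of 2.8 kcal/mol in electronic energy between the reactant and the product, each at its lowest located minimum at ωB97X-D/def2-SVP//B3LYP-D3(BJ)/def2-SVP in the gas phase. From B3LYP-D3(BJ)/def2-SVP to ωB97X-D/def2-SVP//B3LYP-D3(BJ)/def2-SVP the barrier, counted from the reactant at its lowest located minimum, rises by 6.5 kcal/mol; both barriers are in electronic energy in the gas phase. Outside that comparison, ωB97M-V/def2-TZVP, which benchmarks usually find more accurate, gives this step a barrier of 37.2 kcal/mol on the same geometries. For steps of this kind ωB97M-V/def2-TZVP puts the reaction energy about 12 kcal/mol lower than M06-2X/6-311+G(d,p) does, which would make it about -9 kcal/mol for this step. In electronic energy the step is therefore downhill, not uphill.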